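The forecaster pictured a ketene meeting an aldehyde in a cycloaddition that should close a four-membered lactone. In the structures as drawn, partner A is `O=[C:6]=[CH:4]F`, which bears C4 and C6, and partner B is `[O:1]=[CH:9]CC(F)F`, which bears O1 and C9. C6 is the central carbon of the ketene, doubly bonded to its oxygen and to C4. C9 is the carbonyl carbon of the aldehyde, doubly bonded to O1. Fluorine stands on C4 and the difluoroethyl group stands on C9. Two bonds form, C4-C9 and C6-O1. The product as drawn holds a four-membered ring and keeps the carbonyl group on C6.

The forecaster reasoned that the electrophilic central carbon C6 and the nucleophilic carbonyl oxygen O1 should set the course of the reaction. It argued that the lone pair on O1 would add to a low-lying orbital of the ketene. The forecaster judged that the bond between C4 and C9 would need the carbonyl carbon to grow electrophilic as O1 gives up electrons. It reasoned that the fluorine on C4 should make C6 more electrophilic and should also make C4 less nucleophilic. The forecaster thought that the difluoroethyl group would draw electrons through the chain and that its net effect would be limited. The forecaster expected the barrier above the complex of the two partners to reflect the missing Lewis acid, and it reasoned that closing a ring with two new bonds should add to the price. The forecaster concluded that the carbon-oxygen bond should be fairly formed at the transition state and that the carbon-carbon bond should stay long. It judged that such a saddle point would stand central on the path.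

In the calculation, along the path the bonds change in one stage. The saddle point on that path has a single imaginary frequency of 355i cm-1. Now the bonds that form. The optimised structure has C4-C9 at 2.34 Å at the transition state. The forecast of 2.30 Å for C4-C9 is 0.04 Å shorter than the calculated value and counts as a hit. The calculation places C6-O1 at 1.88 Å. The forecast of 1.80 Å for C6-O1 is 0.08 Å shorter than the calculated value and counts as a hit. For scale, the closed ring has C4-C9 at 1.54 Å at the product end of the path and C6-O1 at 1.37 Å.

By bond order is meant the Wiberg bond order in the IAO basis, by charge the IAO charge, at B3LYP-D3(BJ)/def2-SVP. The saddle point carries a bond order of 0.24 for C4-C9 at the transition state and a bond order of 0.35 for C6-O1. The bonds inside the partners show a bond order of 1.38 for C4-C6 and a bond order of 1.49 for C9-O1. C4-C9 has covered 25% of the way to its product bond order, and C6-O1 has covered 33% of the way to its product bond order. The two forming bonds have made 29% of their change in bond order on average, and the calculation assigns a synchronicity of 0.86 at the transition state. As to the position of the saddle point on the path, the blind forecast that the transition state would be central does not hold: the saddle point is early.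

On the frontier orbitals of the separate molecules, the calculation has the HOMO of partner A at -6.6 eV at B3LYP-D3(BJ)/def2-SVP and the LUMO of partner A at -2.3 eV at B3LYP-D3(BJ)/def2-SVP. Partner B has the HOMO of partner B at -7.6 eV at B3LYP-D3(BJ)/def2-SVP and the LUMO of partner B at -1.2 eV at B3LYP-D3(BJ)/def2-SVP. The gap from the HOMO of partner A to the LUMO of partner B at B3LYP-D3(BJ)/def2-SVP, 5.3 eV, and the gap from the HOMO of partner B to the LUMO of partner A at B3LYP-D3(BJ)/def2-SVP, 5.3 eV, are about the same.

Turning to energies, the level is ωB97M-V/def2-TZVP//B3LYP-D3(BJ)/def2-SVP in the gas phase and the energies are given in free energy (low modes after Grimme, 1 atm), unless something else is named; a barrier is counted from the complex of the two partners. For the cost of reshaping the two molecules, the electronic distortion energy of partner B at B3LYP-D3(BJ)/def2-SVP in the gas phase, 5.2 kcal/mol, is smaller than that of partner A, 15.5 kcal/mol. Across the whole step, the calculation arrives at a -33.7 kcal/mol reaction energy in free energy (low modes after Grimme, 1 atm) between the minima at the two ends of the path at ωB97M-V/def2-TZVP//B3LYP-D3(BJ)/def2-SVP in the gas phase. For the climb to the saddle point, keeping the structures of the saddle point and of the minima on both sides as B3LYP-D3(BJ)/def2-SVP gave them, the barrier in free energy (low modes after Grimme, 1 atm) above the complex of the two partners in the gas phase is 17.8 kcal/mol at B3LYP-D3(BJ)/def2-SVP, 17.8 kcal/mol at B3LYP/6-31G(d), 22.4 kcal/mol at M06-2X/6-311+G(d,p), 21.2 kcal/mol at M06-2X/def2-TZVP and 20.0 kcal/mol at ωB97M-V/def2-TZVP. The blind forecast of 29.0 kcal/mol for the barrier in free energy (low modes after Grimme, 1 atm) above the complex of the two partners at ωB97M-V/def2-TZVP//B3LYP-D3(BJ)/def2-SVP in the gas phase lies 9.0 kcal/mol over the calculated value.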